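The methyl member is `COC(=O)[N-:1][N+:6](C)=[CH2:4].C[C:8]#[CH:5]>>COC(=O)[N:1]1[N:6](C)[CH2:4][CH:5]=[C:8]1C`, and the trifluoromethyl member is `COC(=O)[N-:1][N+:6](C)=[CH2:4].FC(F)(F)[C:8]#[CH:5]>>COC(=O)[N:1]1[N:6](C)[CH2:4][CH:5]=[C:8]1C(F)(F)F`.

Taken from left to right as drawn, each of the two reactions is a 1,3-dipolar cycloaddition of an azomethine imine to an alkyne.

The left-hand side of both members holds the same azomethine imine. Its N1 carries a methoxycarbonyl group and a formal negative charge; its N6 carries a methyl group and a formal positive charge and is double-bonded to the methylene carbon C4. Beside it stands an alkyne, with a triple bond between C5 and C8 and a hydrogen on C5. The right-hand side of each member is one molecule, built around a five-membered ring of two nitrogens and three carbons. Reading across, I find two bonds that the left-hand side lacks: C4-C5 and N1-C8. C4-N6 drops to a single bond, and C5-C8, triple on the left, is a double bond on the right. Both formal charges are gone. The one group that changes is the substituent on C8: a methyl group in the methyl member, a trifluoromethyl group in the trifluoromethyl member. On the left it sits on the alkyne carbon C8. On the right it sits on that same atom, now a ring carbon bonded to N1 and C5, so on each side the group stands directly on an atom whose bonds change.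

Right-hand side less left-hand side, taken between the separate, relaxed molecules of the two sides: that is either member's reaction energy; only the level changes; the reaction energies stay electronic and in the gas phase; the four numbers rest on the structures optimised at B3LYP-D3(BJ)/def2-SVP; which member has the lower, that is the more negative, reaction energy is said only for differences above 1.0 kcal/mol.

The reaction energies at B3LYP-D3(BJ)/def2-SVP are -67.7 kcal/mol (the methyl member) and -70.4 kcal/mol (the trifluoromethyl member), so that the trifluoromethyl member lies 2.7 kcal/mol lower.

At B3LYP-D3(BJ)/def2-TZVP, -58.6 kcal/mol is computed as the reaction energy of the methyl member, -60.4 kcal/mol as that of the trifluoromethyl member, so that the trifluoromethyl member lies 1.8 kcal/mol lower.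

Run the trifluoromethyl member's reaction forwards and the methyl member's backwards, on paper: the energy of that exchange is the trifluoromethyl member's reaction energy less the methyl member's.

From B3LYP-D3(BJ)/def2-SVP to B3LYP-D3(BJ)/def2-TZVP, +9.1 kcal/mol is the shift of the methyl member's reaction energy and +10.0 kcal/mol that of the trifluoromethyl member's; the difference was -2.7 kcal/mol and becomes -1.8 kcal/mol: a change of 0.9 kcal/mol.

In this class, where 263 pairs of 257 reactions are counted, 0.4 kcal/mol is the median size of a difference's change, 9.1 kcal/mol that of a reaction energy's shift; in eight pairs out of ten the change is 0.8 kcal/mol or less; a lower member is named at B3LYP-D3(BJ)/def2-SVP in 197 pairs; at B3LYP-D3(BJ)/def2-TZVP that member stays lower in 189, gives way in none, and the call is too close in 8; this pair is one of the pairs counted for the class.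

For one more pair from the class, carry the difference at B3LYP-D3(BJ)/def2-SVP over unchanged; eight times out of ten the difference at B3LYP-D3(BJ)/def2-TZVP lies within 0.8 kcal/mol of that; of the 197 ranked pairs the ranking survives in 189; one reaction energy alone shifts by 9.1 kcal/mol in the median, at least double the 0.4 kcal/mol of a difference; what is measured is the change of level, not the error of either level.

This pair's own difference changes by 0.9 kcal/mol between the two settings, outside the rule's 0.8 kcal/mol; the ranking is the same both times: the trifluoromethyl member lies lower at B3LYP-D3(BJ)/def2-SVP and at B3LYP-D3(BJ)/def2-TZVP.

How often such an estimate holds was counted on some computed cases of the class; for further cases it may hold less often.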